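`F[C:5][F:4].FC(F)(F)[C:2]#[C:6]C1CCC1`

Read as drawn, the alkyne carries a trifluoromethyl group on C2 and a cyclobutyl group on C6, while the partner is a single carbon, C5, with two fluorines attached and no other substituent. The step is `F[C:5][F:4].FC(F)(F)[C:2]#[C:6]C1CCC1>>FC(F)(F)[C:2]1=[C:6](C2CCC2)[C@@:5]1(F)[F:4]`. Two bonds must form, C5-C2 and C5-C6, and C2-C6 drops to a double bond. The step drawn here, read from left to right, is an addition of a singlet carbene to an alkyne (a cyclopropene forms).

From the structures alone, one would expect the two fluorines to feed lone-pair density into the empty orbital on C5 and to leave a poor electrophile. The forecaster expected an alkyne to be less reactive than an alkene toward such a carbene. It reasoned that the trifluoromethyl group would pull electron density out of the triple bond and slow the attack. The cyclobutyl group should compensate only in part. The forecaster concluded that the barrier would lie above that of the same carbene adding to a simple alkene. It thought that turning a pi bond and a carbene lone pair into two sigma bonds should normally be strongly exothermic. It argued that two costs would blunt this: the stabilisation of the free carbene would be lost, and the new ring would be a tight one. The forecaster concluded that the step would release clearly less energy than a plain bond count would suggest.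

Throughout what follows, unless something else is named, an energy here is an electronic energy at ωB97M-V/def2-TZVP on geometries from B3LYP-D3(BJ)/def2-SVP in the gas phase, and a barrier is counted from the separated molecules. The calculation arrives at a barrier of 8.2 kcal/mol in electronic energy above the separated molecules at ωB97M-V/def2-TZVP//B3LYP-D3(BJ)/def2-SVP in the gas phase. The blind forecast of 17.0 kcal/mol for the barrier in electronic energy above the separated molecules at ωB97M-V/def2-TZVP//B3LYP-D3(BJ)/def2-SVP in the gas phase was 8.8 kcal/mol too high.

That figure is only the first of several for one saddle point. Zero-point energy is the vibrational energy that a molecule keeps even at absolute zero. With that correction the step stands at a barrier of 9.1 kcal/mol in electronic energy with zero-point energy above the separated molecules at ωB97M-V/def2-TZVP//B3LYP-D3(BJ)/def2-SVP in the gas phase. Enthalpy comes next, with a barrier of 8.7 kcal/mol in enthalpy above the separated molecules at ωB97M-V/def2-TZVP//B3LYP-D3(BJ)/def2-SVP in the gas phase. Passing to free energy, the computed value is a barrier of 20.8 kcal/mol in free energy (harmonic, 1 atm) above the separated molecules at ωB97M-V/def2-TZVP//B3LYP-D3(BJ)/def2-SVP in the gas phase. Treating the low modes separately gives a barrier of 21.3 kcal/mol in free energy (low modes after Grimme, 1 atm) above the separated molecules at ωB97M-V/def2-TZVP//B3LYP-D3(BJ)/def2-SVP in the gas phase. The standard state is the remaining choice, and changing it yields a barrier of 18.9 kcal/mol in free energy (harmonic, 1 M) above the separated molecules at ωB97M-V/def2-TZVP//B3LYP-D3(BJ)/def2-SVP in the gas phase. With both choices made, the figure is a barrier of 19.4 kcal/mol in free energy (low modes after Grimme, 1 M) above the separated molecules at ωB97M-V/def2-TZVP//B3LYP-D3(BJ)/def2-SVP in the gas phase.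

All of these count from the separated molecules. The two partners also form a complex at the reactant end of the path, and from that minimum the calculation has a barrier of 10.3 kcal/mol in electronic energy above the complex of the two partners at ωB97M-V/def2-TZVP//B3LYP-D3(BJ)/def2-SVP in the gas phase. The same zero in free energy brings a barrier of 12.3 kcal/mol in free energy (low modes after Grimme, 1 M) above the complex of the two partners at ωB97M-V/def2-TZVP//B3LYP-D3(BJ)/def2-SVP in the gas phase. Counted from the complex of the two partners the barrier in electronic energy at B3LYP-D3(BJ)/def2-SVP in the gas phase is 4.1 kcal/mol higher than counted from the separated molecules. Keep basis-set superposition in mind: with a double-zeta basis, partners that sit close use each other's basis functions, so the complex and the saddle point both come out a few kcal/mol too low relative to the separated molecules.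

Now the product side. The path ends with a reaction energy of -48.5 kcal/mol in electronic energy between the minima at the two ends of the path at ωB97M-V/def2-TZVP//B3LYP-D3(BJ)/def2-SVP in the gas phase. The geometry calculation has a reaction energy of -52.5 kcal/mol in electronic energy between the minima at the two ends of the path at B3LYP-D3(BJ)/def2-SVP in the gas phase. The two sides show a reaction energy of -50.5 kcal/mol in electronic energy between the separate, relaxed molecules of the two sides at ωB97M-V/def2-TZVP//B3LYP-D3(BJ)/def2-SVP in the gas phase. The blind forecast of -30.0 kcal/mol for the reaction energy in electronic energy between the separate, relaxed molecules of the two sides at ωB97M-V/def2-TZVP//B3LYP-D3(BJ)/def2-SVP in the gas phase was 20.5 kcal/mol too high.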